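How far along its path does the saddle point of this step lie, and where does that stand among the steps of its class?

At the reactant end of the path, before any bond has started to change, the two partners are still separate molecules, and the reaction as drawn runs `C1CC1[C:9](C1CC1)=[S+:5][O-:7].FC(F)(F)[C:6]#[CH:3]>>FC(F)(F)[C:6]1=[CH:3][O:7][S:5][C:9]1(C1CC1)C1CC1`. As drawn, from left to right, this step is a 1,3-dipolar cycloaddition of a sulfine (a thiocarbonyl oxide) to an alkyne.

One partner is the sulfine `C1CC1[C:9](C1CC1)=[S+:5][O-:7]`. Its reacting unit has three atoms in a row: C9, S5 and O7. C9 is doubly bonded to S5, and S5 is singly bonded to O7. As drawn, S5 carries a formal positive charge and O7 a formal negative charge. C9 bears two cyclopropyl groups, each joined to it through one ring carbon. S5 and O7 bear no further group. The two ends of this unit are C9 and O7.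

The other partner is the alkyne `FC(F)(F)[C:6]#[CH:3]`. Its triple bond joins C6 and C3. C3 is the terminal carbon and bears one hydrogen. C6 bears the trifluoromethyl group.

The product is `FC(F)(F)[C:6]1=[CH:3][O:7][S:5][C:9]1(C1CC1)C1CC1`. Two new bonds appear in it: C9-C6 forms, and O7-C3 forms. No bond breaks as drawn. C9-S5 drops to a single bond, and C6-C3 drops from a triple to a double bond. O7-S5 is drawn as a single bond on both sides of the arrow. The formal charges on S5 and O7 are gone from the drawn product.

Atom by atom, the product reads as follows. C9 now has four single bonds: to S5, to C6 and to its two cyclopropyl groups. C6 still bears the trifluoromethyl group and is doubly bonded to C3. C3 still bears its hydrogen and is now bonded to O7. The drawn product thus has a five-membered ring that runs from C9 through C6, C3, O7 and S5 back to C9. The two cyclopropyl groups stand on that ring at C9.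

At the saddle point the reacting atoms form a ring of five atoms. What remains to be asked is how far C9-C6 and O7-C3 have come at that point.

Energies are electronic, at B3LYP-D3(BJ)/def2-SVP in the gas phase, counted from the complex of the two partners; how far a bond has come means the share made of its change in Wiberg bond order between the path's two ends. 20.1 kcal/mol up to the saddle point, -55.2 kcal/mol from end to end of the path. The saddle point in numbers: C9-C6 2.53 Å (bond order 0.21) and O7-C3 1.90 Å (bond order 0.42). The 405 steps of its class, computed alike, have a median of 30% for how far the two forming bonds have come at the saddle point, and eight of ten lie between 28% and 31%; here it is 29% on the mean: this step lies at the lower edge of that span, within a point of its end. Cut in two at their median reaction energy, -57.5 kcal/mol, these steps stand so: the more downhill half has its saddle points at a median of 29%, the other half at 30%: within a point of each other: in this class the two halves do not part; this step is of the less downhill half. From class to class: of the 87 classes computed alike, the third whose median reaction energies are the most downhill (-107.9 kcal/mol to -31.5 kcal/mol) has its classes' saddle points at a median of 27%, the middle third 39%, the third at the uphill end (-9.5 kcal/mol to +39.7 kcal/mol) 51%; this step's class, at -57.5 kcal/mol, is of the first third; for related steps textbooks know this direction, the more downhill the earlier the saddle point, as the Hammond postulate. In this step's class the bonds have come within 2 points of the class's median in eight of ten or more of the steps: so much to allow for on a next step of the class. The def2-SVP basis is too small for the bonds of oxidised sulfur. With the geometries unchanged, a better level, ωB97M-V/def2-TZVP, gives this step a barrier of 26.1 kcal/mol and a reaction energy of -48.3 kcal/mol. At ωB97M-V/def2-TZVP the median reaction energy for this step's class would be about -50 kcal/mol in place of -57.5 kcal/mol.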